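`C1COC([C:3]#[N+:5][S-:6])O1.C1C[C:8](=[O:2])CCO1`

What sits at the reacting atoms, as drawn? On one side you have a carbon, C3, bearing a five-membered dioxolane ring, attached through the ring carbon that lies between the two ring oxygens and carries one hydrogen. On the other side you have a carbonyl carbon, C8, with a methylene group on each flank, both belonging to a six-membered ring. Here is the whole reaction: `C1COC([C:3]#[N+:5][S-:6])O1.C1C[C:8](=[O:2])CCO1>>C1C[C:8]2(CCO1)[C:3](C1OCCO1)=[N:5][S:6][O:2]2`. The step drawn here, read from left to right, is a 1,3-dipolar cycloaddition of a nitrile sulfide to a carbonyl group. This way round is one of two ways in which these two partners could add; calculation alone does not settle which way such partners take in an experiment. Take the nitrile sulfide, `C1COC([C:3]#[N+:5][S-:6])O1`. Its reacting chain runs C3, N5, S6: C3-N5 is drawn as a triple bond, N5 has a formal plus charge, and S6, at the end of the chain, has a formal minus charge and bears nothing else. Now take the ketone, `C1C[C:8](=[O:2])CCO1`. C8 holds the double bond to O2, and the ring oxygen stands opposite C8, with two methylene groups between them on either side. Which bonds change? C3-C8 forms and joins the two carbons. S6-O2 forms at the far end of the chain. C8-O2 drops to a single bond, and C3-N5 is drawn as a double bond in the product. What is new in `C1C[C:8]2(CCO1)[O:2][S:6][N:5]=[C:3]2C1OCCO1`? It has a five-membered ring of C8, C3, N5, S6 and O2, and it has no formal charges. C8 now bears four single bonds and is the spiro atom shared by the new ring and the six-membered ring. In the steps of this class two molecules meet at the saddle point; either barrier is a height above the separated molecules; energies, harmonic frequencies and geometries are from B3LYP-D3(BJ)/def2-SVP, each gas ideal, 1 atm, 298.15 K. Three terms lead from the electronic barrier to the free energy of activation: zero-point energy, thermal enthalpy, and minus the temperature times the entropy, each as a change. In electronic energy the barrier is 14.3 kcal/mol, in free energy 29.2 kcal/mol: this step's correction comes to +14.9 kcal/mol. Two molecules become one unit at the saddle point, so free motion turns into vibration: the entropy term alone comes to +14.5 kcal/mol. In the 52 steps counted for this class the median correction is +13.8 kcal/mol, four in five from +12.3 kcal/mol to +15.1 kcal/mol; this step's correction lies inside that range. Once 13.8 kcal/mol was added, the electronic barrier came within the margin, 1.5 kcal/mol, of the barrier in free energy in at least four of five counted steps; estimate a further step likewise. The rule's answer for this step is 28.1 kcal/mol, the calculated barrier 29.2 kcal/mol; they part by 1.1 kcal/mol: inside the margin.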